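`C/[CH:9]=[N+:2](/C)[O-:3].[CH2:5]=[S:6]`

Both reactions use the same partner, `C=S`, and in both it meets the same reacting chain of C9, N2 and O3, with a methyl group on N2. The methyl member is `C/[CH:9]=[N+:2](/C)[O-:3].[CH2:5]=[S:6]>>C[C@@H:9]1[N:2](C)[O:3][CH2:5][S:6]1`, and the cyano member is `C/[N+:2]([O-:3])=[CH:9]/C#N.[CH2:5]=[S:6]>>C[N:2]1[O:3][CH2:5][S:6][C@H:9]1C#N`. In each, two bonds form, C9-S6 and O3-C5, and a five-membered ring closes. C9-N2 drops to a single bond, and S6-C5 drops to a single bond. The one thing changed is the group on C9: a methyl group in one reaction, a cyano group in the other. That group stands directly on an atom that gains a bond.

What has to be known, then? How high is the barrier in each member, and does it move with this one group? Does the transition state look different at C9, and at the other new bond? Where does each step end?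

Start with the barrier. Barriers are counted from the separated molecules; unless something else is named they are given in electronic energy, in the gas phase, at ωB97M-V/def2-TZVP//B3LYP-D3(BJ)/def2-SVP. In the calculation, from the methyl member to the cyano member the barrier in electronic energy above the separated molecules at ωB97M-V/def2-TZVP//B3LYP-D3(BJ)/def2-SVP in the gas phase goes up by 3.5 kcal/mol, from -5.4 kcal/mol to -1.9 kcal/mol.

A difference in energy still leaves the structures to be examined, and next come the two transition states. By bond order is meant the Wiberg bond order in the IAO basis, at B3LYP-D3(BJ)/def2-SVP. How far along is each one? The transition state is early in both members.

The group stands on C9. The bond to ask about next is C9-S6, the new bond at that very atom. Does its length differ between the members? In the optimised structures, C9-S6 at the transition state of the cyano member, 2.57 Å, is shorter than that bond at the transition state of the methyl member, 2.63 Å. And what of the other new bond, O3-C5, and of how evenly the two bonds are forming? On those counts, the two members are about the same in the O3-C5 distance, the mean share of their change in bond order that the two forming bonds have made and the synchronicity, all at the transition state.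

Now the end of the step: is the end point any different? Here the calculation finds that the reaction energy in electronic energy between the separate, relaxed molecules of the two sides at ωB97M-V/def2-TZVP//B3LYP-D3(BJ)/def2-SVP in the gas phase for the methyl member, -34.4 kcal/mol, is lower than that for the cyano member, -32.6 kcal/mol.

A careful reader also wants to see the barriers with the energies taken at the level used for the geometries. Computed this way, the barrier in electronic energy above the separated molecules at B3LYP-D3(BJ)/def2-SVP in the gas phase for the cyano member, -6.2 kcal/mol, is higher than that for the methyl member, -9.9 kcal/mol.

And the C9-S6 distance at the transition state: how does it go with the barrier?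

In this pair the lower barrier in electronic energy above the separated molecules at ωB97M-V/def2-TZVP//B3LYP-D3(BJ)/def2-SVP in the gas phase goes with the longer C9-S6 distance at the transition state.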